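`[C:5](=[O:1])([NH:2][c:6]1[n:4]nc(s1)C1CCCCC1)[C@@H](CC)CCCC`

A: The rings first: a thiadiazole ring carries a cyclohexane ring through a single bond, and its carbon C6, flanked by the ring sulfur and N4, bears the amide nitrogen N2.

B: Here is the whole molecule: `[C:5](=[O:1])([NH:2][c:6]1[n:4]nc(s1)C1CCCCC1)[C@@H](CC)CCCC`

A: What turns here?

B: No bond forms or breaks: this is a rotation about the carbon-nitrogen bond in an N-aryl amide.

A: I read C5 as carrying O1 and a branched chain, with an ethyl group and a butyl group on the carbon beside C5, while N2 carries H2 and C6.

B: A neural network potential named OrbMol v2 produced the structures and energies.

A: The forecaster began from the drawing alone and read the start as the disfavoured cis amide, with H2 beside O1 and the thiadiazole ring on the same side as the branched alkyl group. The end looked like the ordinary trans amide, and the forecaster judged it clearly lower, with the ring freed from the alpha-branched carbon. The ring could also turn its sulfur toward O1, which promised an attractive contact and a flat, conjugated unit, and this was taken to outdo the gain of a plain anilide. For the barrier the forecaster looked to the loss of nitrogen lone-pair donation into the carbonyl, and reasoned that the electron-poor ring already competed for that lone pair and weakened the partial double bond. Starting from the strained cis form took away the energy gap between the ends, and crowding at the start helped further. The saddle was pictured with the ring and H2 roughly perpendicular to the amide plane and the nitrogen somewhat pyramidal. With that donation gone, the forecaster reckoned, the C5-N2 bond had to stretch toward a single-bond amide length.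

B: Now the calculation, and its energies.

A: Counting starts at the starting minimum, in gas-phase electronic energy.

B: The path crosses a saddle point 9.0 kcal/mol above the start.

A: One starting conformer stands behind the barrier.

B: For the barrier the guess was 10.0 kcal/mol, 1.0 kcal/mol too high.

A: The step ends 8.7 kcal/mol below its start.

B: For end minus start the forecast stood at -6.0 kcal/mol, 2.7 kcal/mol too high.

A: The same profile gives a return barrier of 17.7 kcal/mol.

B: Where do the atoms go along the path?

A: In the first minimum H2 stands on the side of O1, and in the second minimum C6 does. The torsion angle O1-C5-N2-H2 is about -10° in the first minimum, 73° at the saddle and about 180° in the second minimum.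

B: The torsion O1-C5-N2-C6 goes from about -165° in the first minimum to -60° in the transition state and to about 0° in the second minimum. At the saddle point H2 and C6 straddle the carbonyl plane and lean toward O1.

A: What happens to the bond that turns?

B: C5-N2 reads 1.47 Å in the transition state, against 1.39 Å in the first minimum and 1.37 Å in the second minimum.

A: On the axis at the saddle point the forecaster said 1.44 Å, which is 0.03 Å too short.

B: Now the atoms around that bond. In the first minimum the angle sum at N2 is 356°, at the saddle point about 340°, in the second minimum 360°.

A: In the first minimum C5-O1 is 1.21 Å, at the saddle point 1.19 Å, in the second minimum 1.21 Å.

B: And the thiadiazole ring? In the first minimum the departure from flat about N2-C6 is about 85°, at the transition state about 35°, in the second minimum about 0°.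

A: The group joined through N2-C6 turns as well.

B: Only one of the two paths over the top was followed.

A: What stands behind these energies?

B: The potential was trained to match ωB97M-V in def2-TZVPD.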